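The reacting atoms sit on one of two benzene rings joined by a single bond: `Fc1ccc(-c2cc[c:3]([N+:9]#[C-:7])cc2)cc1>>Fc1ccc(-c2cc[c:3]([C:7]#[N:9])cc2)cc1`. The step drawn here, read from left to right, is a rearrangement of an isocyanide to a nitrile.

In the reactant, C3 is a ring carbon with two ring neighbours, each of them a carbon bearing a hydrogen. Its third bond goes to N9, the nitrogen of the isocyanide group. N9 carries a formal plus charge and is tied by a triple bond to C7. C7 is the end atom of the group: it carries a formal minus charge and bears nothing else. The chain of bonds therefore runs from C3 to N9 to C7.

Para to C3 on the same ring stands the second benzene ring, attached through a single bond between two ring carbons. That second ring bears a fluorine atom para to this link. The two rings have eight ring carbons bearing hydrogen between them, and the molecule has no further substituents. Neither the fluorine nor the second ring holds a labelled atom, and every bond in that part of the molecule is drawn alike on both sides of the arrow.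

Two bonds change, and both of them involve C3: C3-N9 breaks and C3-C7 forms. The triple bond between C7 and N9 is drawn on both sides and is absent from the bonds that change. In the product, `[N:9]#[C:7][c:3]1ccc(-c2ccc(F)cc2)cc1`, the new bond ties C3 to C7, N9 is now the end atom of a cyano group, and both C7 and N9 are free of formal charge. The reactant and the product hold the same atoms in the same number.

Both barriers count from the reactant at its lowest located minimum, at B3LYP-D3(BJ)/def2-SVP in the gas phase, with geometries and harmonic frequencies of that level; in this class one molecule passes through the saddle point. Vibrations keep half a quantum each even at absolute zero: the zero-point energy; its change on the way to the saddle point goes into the barrier. The barrier goes from 41.9 kcal/mol in electronic energy to 40.3 kcal/mol with zero-point energy: by -1.6 kcal/mol. In the 192 reactions counted for this class the median correction is -1.6 kcal/mol, four in five from -1.8 kcal/mol to -1.6 kcal/mol. A margin of 0.2 kcal/mol around the electronic barrier less 1.6 kcal/mol took in at least four in five of these reactions: keep it for a further reaction. For this reaction the median correction gives 40.3 kcal/mol, the computed barrier 40.3 kcal/mol: a gap of 0.0 kcal/mol, inside the margin.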